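`CO[C@H:8]1[CH:5]=[C:6](C(=O)N(C)C)[C:9]1=O>>CO/[CH:8]=[CH:5]/[C:6](C(=O)N(C)C)=[C:9]=O`

`CO[C@H:8]1[CH:5]=[C:6](C2CC2)[C:9]1=O>>CO/[CH:8]=[CH:5]/[C:6](C1CC1)=[C:9]=O`

The pair shown is made of two reactions of a single class: from left to right as drawn, an electrocyclic ring opening of a cyclobutenone to a vinylketene each time.

The single change between the two structures is the group on C6: a dimethylcarbamoyl group in the dimethylcarbamoyl member, a cyclopropyl ring in the cyclopropyl member. On the left-hand side of each reaction stands a four-membered carbon ring made of C5, C6, C9 and C8. C9 carries the ring's carbonyl oxygen, C8 carries a methoxy group and a hydrogen, and C5 and C6 share the ring's double bond. On the right-hand side of each reaction stands an open chain, with the methoxy group on C8 at one end and a ketene unit, C6 and C9, at the other. The same bonds change in both members. C9-C8 breaks. C5-C8 rises to a double bond, and C9-C6 rises to a double bond. C6-C5 drops to a single bond. The changed group sits on C6 on both sides, directly on an atom whose bonds change. The atom bonded to C6 is the group's carbonyl carbon in the dimethylcarbamoyl member and a carbon of the three-membered ring in the cyclopropyl member.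

Which member has the lower, that is the more negative, reaction energy is said only for differences above 1.0 kcal/mol; a reaction energy is, for both members, the difference between the reactant and the product, each at its lowest located minimum, left-hand side subtracted from right-hand side; neither the level nor the medium changes: each number is a reaction energy at B3LYP-D3(BJ)/def2-SVP in the gas phase; the four numbers rest on the structures optimised at B3LYP-D3(BJ)/def2-SVP, on which the harmonic frequencies are computed at the same level; the conditions behind a free energy are an ideal gas at 1 atm for each molecule, and 298.15 K.

For the reaction energy in electronic energy the calculation returns -8.3 kcal/mol for the dimethylcarbamoyl member and -5.2 kcal/mol for the cyclopropyl member; the two differ by 3.1 kcal/mol, with the dimethylcarbamoyl member the lower.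

In free energy, -9.3 kcal/mol is computed as the reaction energy of the dimethylcarbamoyl member, -5.3 kcal/mol as that of the cyclopropyl member; the difference comes to 4.0 kcal/mol, and the lower value belongs to the dimethylcarbamoyl member.

Run the cyclopropyl member's reaction forwards and the dimethylcarbamoyl member's backwards, on paper: the energy of that exchange is the cyclopropyl member's reaction energy less the dimethylcarbamoyl member's.

The step from electronic energy to free energy changes the reaction energy of the dimethylcarbamoyl member by -1.0 kcal/mol and that of the cyclopropyl member by -0.1 kcal/mol; the difference reads +3.1 kcal/mol in electronic energy and +4.0 kcal/mol in free energy and so changes by 0.9 kcal/mol.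

Within the class (275 counted pairs from 256 reactions), a reaction energy shifts by 2.0 kcal/mol in the median, a difference by 0.5 kcal/mol (sizes only); eight in ten differences change by 1.0 kcal/mol at most; a lower member is named in electronic energy in 198 pairs; in free energy that member stays lower in 188, gives way in none, and the call is too close in 10; that count includes this pair.

Given a further pair from this class, the difference in electronic energy serves as the estimate in free energy, to within 1.0 kcal/mol eight times out of ten; the ranking is kept in 188 of 198 ranked pairs; the 0.5 kcal/mol of a difference compares with 2.0 kcal/mol for a reaction energy on its own: at least double; the accuracy of the harmonic treatment is not what these counts test.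

In this pair the difference changes by 0.9 kcal/mol, within the rule's 1.0 kcal/mol; and the dimethylcarbamoyl member keeps the lower reaction energy from electronic energy to free energy.

How often such an estimate holds was counted on some computed cases of the class; for further cases it may hold less often.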